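`CN1[CH2:7][CH:4]=[C:3](C2OCCO2)[CH2:8]1>>Cn1[cH:7][cH:4][c:3](C2OCCO2)[cH:8]1.[H][H]`

`CN1[CH2:7][CH:4]=[CH:3][CH2:8]1>>Cn1[cH:7][cH:4][cH:3][cH:8]1.[H][H]`

One class holds both reactions shown: taken from left to right as drawn, either one is a loss of dihydrogen from a five-membered ring (a 1,4-elimination across the ring).

One swap separates the two: the 1,3-dioxolan-2-yl member has a 1,3-dioxolan-2-yl group on C3 where the hydrogen member has a plain hydrogen. Left-hand side, in each member: one molecule, a five-membered ring of nitrogen and four carbons, with a methyl group on the nitrogen. Ring sequence from the nitrogen: C7, C4, C3, C8, then back to the nitrogen. C7 and C8 each carry two hydrogens, H7 being one of the pair on C7 and H8 one of the pair on C8, and C4-C3 is the one ring double bond. Right-hand side, in each member: two molecules, the ring with one hydrogen each on C7 and C8, plus dihydrogen.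

Bonds, same for both members: H7-H8 forms, while H7-C7 and C8-H8 break. With the right-hand ring written in its alternating form, C7-C4 and C3-C8 each rise to a double bond and C4-C3 drops to a single bond.

Where the varied group sits: on C3, on both sides of the arrow. That puts it on an atom whose ring bonds change. C3 is bonded directly to C8, so the group is next to the carbon that has lost H8. C4 stands between C3 and C7, the carbon that has lost H7.

What is compared throughout is the reaction energy at B3LYP-D3(BJ)/def2-SVP in the gas phase; two reaction energies within 1.0 kcal/mol of each other are too close to call; otherwise the more negative one is named as the lower; the four numbers rest on the structures optimised at B3LYP-D3(BJ)/def2-SVP, on which the harmonic frequencies are computed at the same level; one definition serves both members: right-hand side less left-hand side, taken between the separate, relaxed molecules of the two sides; the conditions behind a free energy are an ideal gas at 1 atm for each molecule, and 298.15 K; one molecule ends as two in both reactions: translation and rotation are gained at the cost of vibration, a gain of entropy that the free energy counts and the electronic energy does not.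

In electronic energy, 4.7 kcal/mol is computed as the reaction energy of the 1,3-dioxolan-2-yl member, 3.6 kcal/mol as that of the hydrogen member; the two differ by 1.1 kcal/mol, with the hydrogen member the lower.

In free energy the reaction energy of the 1,3-dioxolan-2-yl member is -10.6 kcal/mol and that of the hydrogen member -11.2 kcal/mol; neither is named as the lower, since 0.6 kcal/mol is too close to call.

Subtracting the 1,3-dioxolan-2-yl member's reaction energy from the hydrogen member's gives the energy of a formal exchange: the hydrogen member's reaction forwards, the 1,3-dioxolan-2-yl member's backwards.

On going from electronic energy to free energy the reaction energy of the 1,3-dioxolan-2-yl member shifts by -15.3 kcal/mol, the one of the hydrogen member by -14.8 kcal/mol; with its sign, the difference is -1.1 kcal/mol before and -0.6 kcal/mol after the change, 0.5 kcal/mol apart.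

Within the class (213 counted pairs from 178 reactions), signs aside, the median is 14.7 kcal/mol for a reaction energy's shift and 0.2 kcal/mol for a difference's change, and 0.4 kcal/mol bounds the change in eight pairs out of ten; for the 88 pairs that can be ranked in electronic energy, the ranking in free energy is the same in 74, reversed in none and too close to call in 14; this pair was itself counted.

Given a further pair from this class, the difference in electronic energy serves as the estimate in free energy, to within 0.4 kcal/mol eight times out of ten; in 74 of the 88 ranked pairs the lower member stays the same; for a single reaction energy the median shift is 14.7 kcal/mol, two times the difference's 0.2 kcal/mol or more; the 0.4 kcal/mol reflects how the differences scatter, not how accurate the harmonic treatment is.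

For this pair the rule is off by 0.5 kcal/mol, a miss outside the 0.4 kcal/mol that covers eight pairs in ten; the hydrogen member lies lower in electronic energy, while in free energy no lower member can be named.

How often such an estimate holds was counted on some computed cases of the class; for further cases it may hold less often.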